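Student: Which atoms change their bonds in this step, and what sits on them?

Tutor: Start from the drawing: `COC(OC)[C:8]#[N+:4][CH-:6][C:5](C)=[C:1](C)[CH3:10]>>COC(OC)/[CH:8]=[N:4]/[CH:6]=[C:5](/C)[C:1](C)=[CH2:10]`

The step drawn here, read from left to right, is a [1,6] shift of hydrogen from a methyl group, cis to the dipole on the far carbon of the vinyl group, to the nitrile carbon of a C-vinyl nitrile ylide, giving a 2-azatriene.

On the left, C8 carries a carbon with two methoxy groups and is triply bonded to N4. N4 bears the formal positive charge. C6, with one hydrogen, bears the formal negative charge and is joined to C5. C5 carries a methyl group and is double-bonded to C1. C1 carries two methyl groups, and one of them is C10, which holds H10. Now follow H10, which passes from C10 to C8: H10-C10 breaks and H10-C8 forms. C10-C1 rises to a double bond, and C10 becomes a methylene end. C1-C5 drops to a single bond, and C5-C6 rises to a double bond. On the right, the formal charges are gone from the drawing. The carbon-nitrogen link at C8 is drawn as a double bond, and C8 carries the former H10 beside the carbon with the two methoxy groups.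

The level is B3LYP-D3(BJ)/def2-SVP throughout, and the kind of energy is electronic; nothing was optimised in a solvent model: the gas-phase geometries are kept, and the energy in such a model is computed on them as they are; the zero of every barrier is the reactant at its lowest located minimum.

From the gas phase to a conductor-like polarizable continuum model of toluene this step's barrier goes from 12.6 kcal/mol to 13.4 kcal/mol: the change of medium shifts the barrier by +0.8 kcal/mol.

Across the 166 steps counted in this class, this change of medium moves the barrier by +0.6 kcal/mol in the median; +0.4 kcal/mol to +0.8 kcal/mol covers eight of ten steps; this step does not belong to those counted and lies at the upper edge of that span.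

When a further step of the class is taken up, its barrier in the gas phase plus 0.6 kcal/mol stands for the one in the conductor-like model of toluene, the margin being 0.2 kcal/mol, the farthest that the span runs from its median; the margin takes up the spread of the shift: how near a continuum model comes to a real solvent is another matter.

Worked through for this step, 12.6 kcal/mol plus 0.6 kcal/mol equals 13.2 kcal/mol; computed in the conductor-like model of toluene, the barrier is 13.4 kcal/mol, so that 0.2 kcal/mol lies between the two, inside the margin; without the 0.6 kcal/mol of the rule the gap is 0.8 kcal/mol.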